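Two bonds have to be made in `CO[CH:9]=[C:1]=O.CC(C)(C)OC[CH:7]=[O:5]>>CO[C@@H:9]1[C:1](=O)[O:5][C@H:7]1COC(C)(C)C`: C9-C7 and C1-O5. On the left, C9 carries the methoxy group and is doubly bonded to C1, and C1 is doubly bonded to its own oxygen as well. C7 carries the tert-butoxymethyl group and is doubly bonded to O5. C9-C1 drops to a single bond, C7-O5 drops to a single bond, and the two new bonds join C9, C1, O5 and C7 into a four-membered ring, drawn on the right with the carbonyl oxygen still on C1. The step drawn here, read from left to right, is a [2+2] cycloaddition of a ketene with a carbonyl compound to a beta-lactone.

The saddle point of this step and the minima on both sides were optimised at B3LYP-D3(BJ)/def2-SVP in the gas phase; every other level here is a single point on those geometries. The structures alone leave some questions open. How high is the saddle point above the separated molecules, and how far does that number differ from one level to another? How much energy separates the two sides of the drawn reaction at each level?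

What follows is electronic energy at B3LYP-D3(BJ)/def2-SVP in the gas phase wherever nothing else is named, with each barrier counted from the separated molecules. Start from the shifts, taken level by level away from the level of the geometry. Going from B3LYP-D3(BJ)/def2-SVP to B3LYP/def2-SVP//B3LYP-D3(BJ)/def2-SVP, in electronic energy in the gas phase, raises the barrier, counted from the separated molecules, by 5.7 kcal/mol. The next two levels share one functional name and differ in basis set. For the first of this pair, going from B3LYP-D3(BJ)/def2-SVP to M06-2X/6-311+G(d,p)//B3LYP-D3(BJ)/def2-SVP, in electronic energy in the gas phase, raises the barrier, counted from the separated molecules, by 6.6 kcal/mol. For the second, going from B3LYP-D3(BJ)/def2-SVP to M06-2X/6-31G(d)//B3LYP-D3(BJ)/def2-SVP, in electronic energy in the gas phase, raises the barrier, counted from the separated molecules, by 3.9 kcal/mol. The remaining level has a functional and a basis set of its own, and for it, going from B3LYP-D3(BJ)/def2-SVP to PBE0-D3(BJ)/def2-TZVP//B3LYP-D3(BJ)/def2-SVP, in electronic energy in the gas phase, moves the barrier, counted from the separated molecules, by 0.4 kcal/mol, which counts as about the same. With the shifts in hand, how high do the barriers themselves stand? With the saddle point and the minima on both sides kept as optimised at B3LYP-D3(BJ)/def2-SVP, the barrier in electronic energy above the separated molecules in the gas phase comes to 7.5 kcal/mol at B3LYP-D3(BJ)/def2-SVP, 13.2 kcal/mol at B3LYP/def2-SVP, 14.1 kcal/mol at M06-2X/6-311+G(d,p), 11.4 kcal/mol at M06-2X/6-31G(d) and 7.9 kcal/mol at PBE0-D3(BJ)/def2-TZVP.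

Now the reaction energies, taken in the same order of levels. The optimised structures of the two sides give a reaction energy of -43.3 kcal/mol in electronic energy between the separate, relaxed molecules of the two sides at B3LYP-D3(BJ)/def2-SVP in the gas phase. The second level in the order brings a reaction energy of -38.6 kcal/mol in electronic energy between the separate, relaxed molecules of the two sides at B3LYP/def2-SVP//B3LYP-D3(BJ)/def2-SVP in the gas phase. The third brings a reaction energy of -42.6 kcal/mol in electronic energy between the separate, relaxed molecules of the two sides at M06-2X/6-311+G(d,p)//B3LYP-D3(BJ)/def2-SVP in the gas phase. The fourth brings a reaction energy of -47.9 kcal/mol in electronic energy between the separate, relaxed molecules of the two sides at M06-2X/6-31G(d)//B3LYP-D3(BJ)/def2-SVP in the gas phase. The series closes with a reaction energy of -46.8 kcal/mol in electronic energy between the separate, relaxed molecules of the two sides at PBE0-D3(BJ)/def2-TZVP//B3LYP-D3(BJ)/def2-SVP in the gas phase.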